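In the reaction `c1cc([C:3]([CH:2]=[C:9]=[O:4])=[O:1])co1.C[C:8](C(F)(F)F)=[O:7]>>C[C@@:8]1(C(F)(F)F)[O:1][C:3](c2ccoc2)=[CH:2][C:9](=[O:4])[O:7]1`, the two bonds to be made are O1-C8 and C9-O7, and none breaks. As drawn, from left to right, this step is a [4+2] cycloaddition of an alpha-oxoketene with a carbonyl compound to a 1,3-dioxin-4-one. The oxoketene `[O:4]=[C:9]=[CH:2][C:3](=[O:1])c1ccoc1` offers a chain of four atoms: O1 is double-bonded to C3, C3 is singly bonded to C2, and C2 is double-bonded to C9, which also carries a double bond to O4. C2 bears one hydrogen. C3 also bears a furan ring, attached through the ring carbon next but one to the ring oxygen; this five-membered ring carries no labels and is drawn alike on both sides of the arrow. The carbonyl compound `C[C:8](=[O:7])C(F)(F)F` offers two atoms, C8 and O7, joined by a double bond. C8 bears a methyl group and a trifluoromethyl group. O1 closes onto C8 and O7 closes onto C9, tying the two ends of the chain to the two ends of the carbonyl group. O1-C3 drops to a single bond. C3-C2 rises to a double bond. C2-C9 drops to a single bond. C8-O7 drops to a single bond. The product `C[C@:8]1(C(F)(F)F)[O:7][C:9](=[O:4])[CH:2]=[C:3](c2ccoc2)[O:1]1` holds a new six-membered ring with two ring oxygens, O1 and O7, both bonded to C8. C8 now bears four different substituents: O1, O7, the methyl group and the trifluoromethyl group. C9 now bears O7, C2 and the double bond to O4, and C3 bears O1, the furan ring and the double bond to C2. Counted from the complex of the two partners: electronic energies, gas phase, geometries from B3LYP-D3(BJ)/def2-SVP throughout. The two molecules first bind to a complex that lies 4.8 kcal/mol below them at B3LYP/def2-SVP; from the separated molecules the saddle point stands at 3.4 kcal/mol: the barriers here count from the complex, where the climb starts. The depth of the complex is no sharp number here: in a double-zeta basis close partners borrow each other's basis functions, and that lowers both the complex and the transition state by a few kcal/mol against the separated molecules. The barrier of this step: 8.2 kcal/mol at B3LYP/def2-SVP; 7.5 kcal/mol at B3LYP-D3(BJ)/def2-SVP; the move, -0.7 kcal/mol. The class's own record, 248 steps computed alike: a median move of -0.7 kcal/mol, eight of ten from -1.7 kcal/mol to +1.4 kcal/mol: this step lies inside that span. A next step of this class computed alike: its barrier at B3LYP/def2-SVP plus the class's median, give or take 2.1 kcal/mol, is what to expect at B3LYP-D3(BJ)/def2-SVP: it held in eight of ten or more of these steps. For this step too the sum came within the allowance: 7.5 kcal/mol, 0.0 kcal/mol from its barrier at B3LYP-D3(BJ)/def2-SVP; without the median added the miss is 0.7 kcal/mol; this step is itself among the 248 steps counted.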